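How far along its path does the saddle point of this step lie, and does the step go with its class?

Begin at the reactant end of the path, before any bond has started to change, and take the step as drawn: `C[C@:4]1(c2cccnc2)[CH2:8][O:9][C:5]1=O>>C[C:4](c1cccnc1)=[C:5]=O.[CH2:8]=[O:9]`. The step drawn here, read from left to right, is a [2+2] cycloreversion of a beta-lactone to a ketene and a carbonyl compound.

The reactant, `C[C@]1(c2cccnc2)COC1=O`, is a lactone with a four-membered ring. Walk round that ring with the labels of `C[C@:4]1(c2cccnc2)[CH2:8][O:9][C:5]1=O`: C4 is bonded to the methylene carbon C8, C8 to the ring oxygen O9, O9 to the carbonyl carbon C5, and C5 back to C4. Every labelled atom lies in that ring.

Now look at what each of these atoms bears. C4 is the substituted one: it carries a methyl group and a pyridine ring, and that pyridine ring is bound through a carbon one atom away from the ring nitrogen. With C8 and C5 as its other neighbours, C4 has four different groups on it and is drawn as a stereocentre. C8 bears two hydrogens and nothing else. O9 bears no substituent. C5 carries the carbonyl oxygen outside the ring, which has no label and stays on C5 throughout. Nothing in the drawn structures has a formal charge.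

At the other end stand two molecules, the ketene `C[C:4](=[C:5]=O)c1cccnc1` and formaldehyde `[CH2:8]=[O:9]`. The ring has divided into two pairs of atoms. C4 and C5 go into the ketene, with the methyl group, the pyridine ring and the carbonyl oxygen. C8 and O9 go into formaldehyde, and C8 keeps its two hydrogens.

Which bonds change to get there? C4-C8 breaks, and O9-C5 breaks. These two lie on opposite sides of the ring and share no atom. C4-C5 rises to a double bond, and C8-O9 rises to a double bond. No bond forms between atoms that were apart in the reactant. C4 ends with three neighbours, the methyl group, the pyridine ring and C5, so the stereocentre of the reactant is gone in the ketene. No bond of the pyridine ring changes as drawn.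

How far a bond has come means the share that it has made of its change in Wiberg bond order between the path's two ends; energies are electronic, at B3LYP-D3(BJ)/def2-SVP, in the gas phase, counted from the minimum at the reactant end of the path. The barrier comes to 57.6 kcal/mol, the reaction energy to +29.6 kcal/mol. The saddle point in numbers: C4-C8 2.33 Å (bond order 0.29) and O9-C5 1.84 Å (bond order 0.39). At the saddle point the two breaking bonds have come 67% of their way on the mean; its class, 143 steps computed alike, has a median of 62%, with eight of ten from 55% to 68%: this step lies at the upper edge of that span, within a point of its end. Halved at the median of their reaction energies, +25.4 kcal/mol, these steps show a median of 57% at the saddle points of the less uphill half and of 65% in the other half: in this class the bonds have come less far at the saddle points of the less uphill steps; this step is of the more uphill half. Beside two other classes computed alike, from the most downhill on, each with its median reaction energy and the median of how far the bonds have come at its saddle points: a 1,3-dipolar cycloaddition of a nitrile ylide to an alkyne, 46 steps: -91.5 kcal/mol, 16%; a six-electron ring closure of a dienylketene to a cyclohexa-2,4-dienone, 94 steps: -28.2 kcal/mol, 28%; this step's class, 143 steps: +25.4 kcal/mol, 62%. Within 7 points of the median of this step's class: there lie eight of ten or more of its steps, and so much a next step of the class has to allow for; less far the less uphill that next step is.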